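Question: how far can the median barrier of a reaction class stand in for the barrier of one of its members, and how is this judged for the rearrangement below?

The answer starts from the drawings. The reactant is `C/[C:3](C[N:2](C)[CH:5]=O)=[CH:1]/O`, an open chain in which the nitrogen N2 carries a formyl group through the carbon C5, while C3 and C1 are joined by a double bond and C1 bears a hydroxyl group. The product is `C[C@@:3]1([C@@H:1](O)[CH:5]=O)C[N:2]1C`. Here N2 is bonded to C3, so a three-membered ring of N2, C3 and the methylene carbon between them has closed. The formyl carbon C5 now sits on C1. Read bond by bond: C5-C1 forms, N2-C3 forms, N2-C5 breaks, and C3-C1 drops to a single bond. The four reacting atoms N2, C5, C1 and C3 make up a ring of four atoms at the transition state. The formyl group thus moves from nitrogen to carbon while the nitrogen takes the neighbouring carbon in exchange.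

What do the members share?

What makes these reactions one class: C5-C1 and N2-C3 form, N2-C5 breaks, and C3-C1 changes its bond order; one reactant molecule; the RGD1 data set, computed anew at B3LYP-D3(BJ)/def2-SVP. Nothing else is shared by rule. The numbers of the class are counted over the 32 reactions of this class from the RGD1 data set that we have computed anew, each with a path of our own that joins its two ends.

The geometry comes next. How long are the changing bonds at the saddle points of the class? The spread of the class begins at a 10th-percentile N2-C3 length of 1.66 Å at the transition states of the class and at a 10th-percentile N2-C5 length of 1.54 Å. What does the card say for this reaction, and what does the optimised saddle point have? For the bond that carries the formyl group to its new place, the class card's estimate of 1.62 Å for C5-C1 at the transition state, made without this reaction, came out 0.13 Å too short. For the bond that closes the small ring, the class card's estimate of 1.89 Å for N2-C3 at the transition state, made without this reaction, came out 0.02 Å too short. For the bond that gives way, the class card's estimate of 1.66 Å for N2-C5 at the transition state, made without this reaction, came out 0.12 Å too long. The optimised saddle point itself has lengths of 1.75 Å for C5-C1 and 1.91 Å for N2-C3 and 1.54 Å for N2-C5 at the transition state. Between the two bonds at nitrogen, N2-C5 at the transition state, 1.54 Å, is shorter than N2-C3, 1.91 Å.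

How far has each bond come by then? For this question the bond orders are of Wiberg's kind, in the IAO basis, at B3LYP-D3(BJ)/def2-SVP. By that count C5-C1 is further along than N2-C3 at the transition state, and at the transition state, N2-C5 is less advanced than C5-C1. As for the place on the path, the saddle point is central.

Now the energies. For what comes next, the level is ωB97M-V/def2-TZVP//B3LYP-D3(BJ)/def2-SVP in the gas phase and the energies are given in electronic energy, unless something else is named; a barrier is counted from the minimum at the reactant end of the path. The anchor is a median barrier of the class of 79.4 kcal/mol in electronic energy above the minimum at the reactant end of the path. Around it the class spans a 10th-percentile barrier of the class of 65.1 kcal/mol on one side. On the other side stands a 90th-percentile barrier of the class of 103.4 kcal/mol. A median is a number of the class; it is not this reaction's barrier. How does it serve when it is carried over to this reaction? In the test, the class card's estimate of 79.5 kcal/mol for the barrier in electronic energy above the minimum at the reactant end of the path at ωB97M-V/def2-TZVP//B3LYP-D3(BJ)/def2-SVP in the gas phase, made without this reaction, came out 9.0 kcal/mol too high. How reliable is such a carried-over value across the class? The check over the class returns a mean absolute error of 11.9 kcal/mol for the card's own estimate of the barrier in electronic energy (the median of the other members), each member left out in turn. In the same check, for 16% of the members the left-out estimate lies within two kcal/mol of the calculated barrier. What remains is the case's own result. The path between the two minima has a reaction energy of 30.4 kcal/mol in electronic energy between the minima at the two ends of the path at ωB97M-V/def2-TZVP//B3LYP-D3(BJ)/def2-SVP in the gas phase. For the climb to the saddle point the calculation finds a 70.5 kcal/mol barrier in electronic energy above the minimum at the reactant end of the path at ωB97M-V/def2-TZVP//B3LYP-D3(BJ)/def2-SVP in the gas phase.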